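`c1ccc(Cc2cc[n:2][c:1]([N:7]=[N+:3]=[N-:8])c2)cc1`

Notes to self on this one. The azide group sits on C1, the ring carbon right next to the pyridine nitrogen N2. The chain runs from C1 through N7 and N3 to N8, with the formal positive charge on N3 and the formal negative charge on N8. A benzyl group sits on the ring carbon para to N2, and its phenyl ring hangs off a methylene. The step as drawn: `c1ccc(Cc2cc[n:2][c:1]([N:7]=[N+:3]=[N-:8])c2)cc1>>c1ccc(Cc2cc[n:2]3[n:8][n:3][n:7][c:1]3c2)cc1`. N2-N8 forms. The product as drawn has a five-membered ring fused to the pyridine ring. As drawn, from left to right, this step is an azide-tetrazole ring closure.

The forecaster pictured the lowest minimum with the azide chain turned away from N2. It thought a rotation would have to come before the closure. It reasoned that the saddle point would be bent and pyramidalized. It expected the closure to give up part of the azide's stabilization, and that loss was expected to set the cost. For the end point, the forecaster argued that the azide's stabilization would nearly cancel the gain from the new ring. It expected the pyridine ring to sacrifice some of its character by sharing N2. The forecaster expected the fused product to lie below the azide with help from the benzyl donor.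

Now the height of the climb. Energies are given in electronic energy at ωB97M-V/def2-TZVP//B3LYP-D3(BJ)/def2-SVP in the gas phase, unless something else is named, and a barrier is counted from the reactant at its lowest located minimum. The closure costs a barrier of 19.7 kcal/mol in electronic energy above the reactant at its lowest located minimum at ωB97M-V/def2-TZVP//B3LYP-D3(BJ)/def2-SVP in the gas phase. The blind forecast of 24.0 kcal/mol for the barrier in electronic energy above the reactant at its lowest located minimum at ωB97M-V/def2-TZVP//B3LYP-D3(BJ)/def2-SVP in the gas phase was 4.3 kcal/mol too high.

Next, the level of theory: with the saddle point and the minima on both sides kept as optimised at B3LYP-D3(BJ)/def2-SVP, the barrier in electronic energy above the reactant at its lowest located minimum in the gas phase comes to 20.2 kcal/mol at B3LYP-D3(BJ)/def2-SVP, 18.1 kcal/mol at B3LYP/6-31G(d), 21.6 kcal/mol at ωB97X-D/def2-SVP, 21.6 kcal/mol at ωB97X-D/def2-TZVP and 19.7 kcal/mol at ωB97M-V/def2-TZVP. Taking the shifts one at a time, set against B3LYP-D3(BJ)/def2-SVP, B3LYP/6-31G(d)//B3LYP-D3(BJ)/def2-SVP lowers the barrier, counted from the reactant at its lowest located minimum, by 2.0 kcal/mol, both in electronic energy in the gas phase. Moving to the other functional, set against B3LYP-D3(BJ)/def2-SVP, ωB97X-D/def2-SVP//B3LYP-D3(BJ)/def2-SVP raises the barrier, counted from the reactant at its lowest located minimum, by 1.4 kcal/mol, both in electronic energy in the gas phase. Its companion basis set comes next: set against B3LYP-D3(BJ)/def2-SVP, ωB97X-D/def2-TZVP//B3LYP-D3(BJ)/def2-SVP raises the barrier, counted from the reactant at its lowest located minimum, by 1.4 kcal/mol, both in electronic energy in the gas phase.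

Last, the continuum media, starting with the polar solvent. Here going from the gas phase to a conductor-like polarizable continuum model of acetonitrile at B3LYP-D3(BJ)/def2-SVP, in electronic energy, lowers the barrier, counted from the reactant at its lowest located minimum, by 1.4 kcal/mol. The second model of that solvent has its own figure: going from the gas phase to the SMD (solvation model based on density) continuum model of acetonitrile at B3LYP-D3(BJ)/def2-SVP, in electronic energy, lowers the barrier, counted from the reactant at its lowest located minimum, by 2.1 kcal/mol. Then the other solvent, where going from the gas phase to a conductor-like polarizable continuum model of toluene at B3LYP-D3(BJ)/def2-SVP, in electronic energy, moves the barrier, counted from the reactant at its lowest located minimum, by 0.7 kcal/mol, which counts as about the same. Its second model closes the list: going from the gas phase to the SMD (solvation model based on density) continuum model of toluene at B3LYP-D3(BJ)/def2-SVP, in electronic energy, lowers the barrier, counted from the reactant at its lowest located minimum, by 1.4 kcal/mol.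

Where does the step lead? The path has a reaction energy in electronic energy between the minima at the two ends of the path at B3LYP-D3(BJ)/def2-SVP in the gas phase that comes to 0.7 kcal/mol. The same path has a reaction energy in electronic energy between the minima at the two ends of the path at ωB97M-V/def2-TZVP//B3LYP-D3(BJ)/def2-SVP in the gas phase that comes to -5.0 kcal/mol. The step shows a reaction energy in electronic energy between the separate, relaxed molecules of the two sides at ωB97M-V/def2-TZVP//B3LYP-D3(BJ)/def2-SVP in the gas phase that comes to -5.0 kcal/mol. The blind forecast of -4.0 kcal/mol for the reaction energy in electronic energy between the separate, relaxed molecules of the two sides at ωB97M-V/def2-TZVP//B3LYP-D3(BJ)/def2-SVP in the gas phase was 1.0 kcal/mol too high, which counts as a hit.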